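The bonds to make and unmake in `C[C:6](C)=[C:2]=O.CC(C)[C:4](C)=[C:5]=O>>CC(C)[C@:4]1(C)[C:2](=O)[C:6](C)(C)[C:5]1=O`: C6-C5 forms, C2-C4 forms, C6-C2 drops to a single bond, and C4-C5 drops to a single bond. Nothing leaves; every atom of both reactants stays in the product. All four changes belong to one step with one saddle point.

Now the partners, atom by atom. `C[C:6](C)=[C:2]=O` is a ketene: C2 is the central carbon of its cumulated chain, double-bonded to oxygen on one side and to C6 on the other, and C6 carries two methyl groups. `C[C:4](=[C:5]=O)C(C)C` is a ketene too: C5 is its central carbon, double-bonded to oxygen and to C4, and C4 carries one methyl group and one isopropyl group.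

Note the crosswise pairing. C6, the substituted end of the dimethyl ketene, joins C5, the central carbon of the other ketene. C4, the substituted end of that other ketene, joins C2. Each central carbon ends up bonded to both substituted carbons: C2 to C6 and C4, C5 to C4 and C6. Going round, the atoms run C2, C6, C5, C4 and back to C2, so a four-membered ring of carbon closes. In `CC(C)[C:4]1(C)[C:2](=O)[C:6](C)(C)[C:5]1=O` the two carbonyl carbons stand opposite each other across that ring, and so do C4 and C6.

Each oxygen stays on its own carbon as a carbonyl group. C6 now has four carbon neighbours: its two methyl groups, C2 and C5. C4 also has four: its methyl group, its isopropyl group, C2 and C5.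

Energies are electronic, at B3LYP-D3(BJ)/def2-SVP; the barrier is counted from the complex of the two partners; each number in a solvent rests on single points at the gas-phase geometries and is set against the gas phase; 0.5 kcal/mol or less counts as about the same. The calculation gives this step a barrier of 21.4 kcal/mol in the gas phase. With the conductor-like model, acetonitrile lowers the barrier by 6.1 kcal/mol; toluene lowers it by 3.2 kcal/mol. With SMD, acetonitrile lowers the barrier by 5.9 kcal/mol; toluene lowers it by 2.5 kcal/mol. Between the conductor-like model and SMD the barrier differs most for toluene: by 0.7 kcal/mol, SMD's being the higher. Charges are IAO charges. The labelled atoms are C2, C4, C5 and C6, the ring carbons of the product as drawn: C6-C5 and C2-C4 form at them, and C6-C2 and C4-C5 drop to a single bond. The labelled atoms bear 0.19 e less charge, whatever its sign, at the transition state than at the reactant end of the path. Take 100 steps computed alike whose labelled atoms bear over 0.10 e less charge, signs aside, at the transition state: acetonitrile in the conductor-like model lowers the barrier in 31 of them, leaves it about the same in 36 and raises it in 33; this step is among the 31 with the lower barrier; in SMD acetonitrile lowers this step's barrier.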